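Which bonds have to be made and broken to get from `C/[CH:5]=[CH:6]/[N-:4][N+:7]#[C:8]c1ccc(Br)cc1` to `C[C@H:5]1[CH:6]=[N:4][N:7]=[C:8]1c1ccc(Br)cc1`?

The step drawn here, read from left to right, is a 1,5-electrocyclisation of an N-vinyl nitrile imine.

One bond has to be made: C8-C5 forms. No link between two atoms is broken in the drawing; beside the new bond, what changes is the order of bonds already present.

Take the reactant first. It is an open chain with two formal charges: a negative nitrogen, N4, bonded to a positive nitrogen, N7. N7 is joined by a triple bond to C8, and C8 bears a para-bromophenyl ring. N4 also carries the vinyl unit through C6, and C6 has a double bond to C5. C6 holds one hydrogen. C5 holds one hydrogen and a methyl group, and that methyl group is drawn trans to N4 across the double bond.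

The product is a neutral molecule with a new five-membered ring and no formal charges. Going round it, C5 is bonded to C6, C6 to N4, N4 to N7, N7 to C8, and C8 to C5. C6-C5 drops to a single bond, N4-C6 rises to a double bond, and C8-N7 drops to a double bond. C5 is drawn as a stereocentre with four different partners: hydrogen, the methyl group, C6 and C8.

Both levels are run on one set of geometries, from B3LYP-D3(BJ)/def2-SVP; electronic energies in the gas phase are used throughout; a reaction energy is the difference between the reactant and the product, each at its lowest located minimum. For this step the calculation gives a reaction energy of -42.9 kcal/mol at M06-2X/def2-TZVP and of -49.8 kcal/mol at ωB97M-V/def2-TZVP, a shift of -6.9 kcal/mol. In this class, with 153 steps counted, the median shift is -5.8 kcal/mol and eight of ten fall between -6.6 kcal/mol and -5.1 kcal/mol; this step is among those counted and lies under that span. Given a further step of the class, the estimate of the reaction energy at ωB97M-V/def2-TZVP is the value at M06-2X/def2-TZVP less 5.8 kcal/mol, allowing 0.8 kcal/mol, as far as that span reaches from the median; what the margin covers is the shift's spread among the counted steps, not the error of either level. Worked on this step, -42.9 kcal/mol less 5.8 kcal/mol makes -48.7 kcal/mol; at ωB97M-V/def2-TZVP the calculation gives -49.8 kcal/mol; the two values lie 1.1 kcal/mol apart, outside the margin; taken over unchanged, the value at M06-2X/def2-TZVP would lie 6.9 kcal/mol from the one at ωB97M-V/def2-TZVP.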